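Question: for the rearrangement of `CC1(C)[CH2:6][C:7]1(N)[O:5][C:1](=O)O` to `CC(C)(CC(=O)O)C(N)=O`, how high is the barrier at each of the levels applied to the one set of optimised structures, and by how much does each differ from the value at the geometry's own level?

Answer. The bonds come first. C6-C1 forms. C7-C6 breaks, and C1-O5 breaks as well. C7-O5 rises to a double bond. With the labels in place the step reads `CC1(C)[CH2:6][C:7]1(N)[O:5][C:1](=O)O>>CC(C)([CH2:6][C:1](=O)O)[C:7](N)=[O:5]`.

In the reactant, C6 and C7 are two members of a three-membered carbon ring whose third member carries the two methyl groups. C7 also bears the amino group and O5, and O5 links C7 to the carboxyl carbon C1. In the product that small ring is open. C1 now hangs on the methylene carbon C6 as a carboxylic acid, and C7, with O5 and the amino group, has become a primary amide. The carboxyl group thus moves from O5 to C6.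

At the saddle point the reacting atoms C1, O5, C7 and C6 form a ring of four atoms. The saddle point and the minima on both sides of it were optimised at B3LYP-D3(BJ)/def2-SVP in the gas phase; every other level is a single point on those structures.

Two things are open. What barrier does each level give for this step? Which way, and by how much, is each value shifted against that of the geometry's own level?

A convention is needed for the energies: barriers are counted from the minimum at the reactant end of the path; unless something else is named they are given in electronic energy, in the gas phase, at B3LYP-D3(BJ)/def2-SVP.

On the barriers, with the saddle point and the minima on both sides kept as optimised at B3LYP-D3(BJ)/def2-SVP, the barrier in electronic energy above the minimum at the reactant end of the path in the gas phase comes to 54.8 kcal/mol at B3LYP-D3(BJ)/def2-SVP, 56.2 kcal/mol at B3LYP/def2-SVP, 57.8 kcal/mol at M06-2X/def2-TZVP and 56.0 kcal/mol at ωB97M-V/def2-TZVP.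

The reaction energies are taken in the same sequence of levels. The geometry's own level yields a -31.2 kcal/mol reaction energy in electronic energy between the minima at the two ends of the path at B3LYP-D3(BJ)/def2-SVP in the gas phase. Next stands a -29.1 kcal/mol reaction energy in electronic energy between the minima at the two ends of the path at B3LYP/def2-SVP//B3LYP-D3(BJ)/def2-SVP in the gas phase. The third entry is a -25.7 kcal/mol reaction energy in electronic energy between the minima at the two ends of the path at M06-2X/def2-TZVP//B3LYP-D3(BJ)/def2-SVP in the gas phase. The fourth is a -28.7 kcal/mol reaction energy in electronic energy between the minima at the two ends of the path at ωB97M-V/def2-TZVP//B3LYP-D3(BJ)/def2-SVP in the gas phase.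

Now the shifts of the barrier. In electronic energy in the gas phase, the change from B3LYP-D3(BJ)/def2-SVP to B3LYP/def2-SVP//B3LYP-D3(BJ)/def2-SVP raises the barrier, counted from the minimum at the reactant end of the path, by 1.3 kcal/mol. In electronic energy in the gas phase, the change from B3LYP-D3(BJ)/def2-SVP to M06-2X/def2-TZVP//B3LYP-D3(BJ)/def2-SVP raises the barrier, counted from the minimum at the reactant end of the path, by 2.9 kcal/mol. In electronic energy in the gas phase, the change from B3LYP-D3(BJ)/def2-SVP to ωB97M-V/def2-TZVP//B3LYP-D3(BJ)/def2-SVP raises the barrier, counted from the minimum at the reactant end of the path, by 1.1 kcal/mol.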